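`CCCc1ccc[n:3]c1.C[C:9](=[O:4])[O:5][OH:1]`

Next to the reacting nitrogen N3 in `CCCc1ccc[n:3]c1.C[C:9](=[O:4])[O:5][OH:1]>>CCCc1ccc[n+:3]([O-:1])c1.C[C:9]([OH:4])=[O:5]` stand two ring carbons that carry only hydrogen, and the propyl group sits on the ring carbon beside one of them. N3 itself bears no group. The step drawn here, read from left to right, is an oxidation of a pyridine at nitrogen to its N-oxide by a peracid. The peracid is peracetic acid: C9 carries a methyl group, a double bond to O4 and a single bond to O5, and O5 is joined to O1, which holds H1. The N3-O1 bond forms and the O1-O5 bond breaks, which passes O1 from the peracid to the ring nitrogen. The O1-H1 bond breaks and the H1-O4 bond forms, which hands H1 to the carbonyl oxygen O4. C9-O4 drops to a single bond and O5-C9 rises to a double bond. N3 now carries a formal positive charge and O1, bound to nothing else, a formal negative charge; the second product is acetic acid, whose hydroxyl group is O4-H1. Counted from the separated molecules: electronic energies, gas phase, geometries from B3LYP-D3(BJ)/def2-SVP throughout. This step's barrier reads 11.5 kcal/mol at B3LYP-D3(BJ)/def2-SVP and 12.7 kcal/mol at B3LYP-D3(BJ)/def2-TZVP, a move by +1.2 kcal/mol. The median move among 58 steps of its class computed alike is +1.5 kcal/mol; the middle eight tenths reach from +1.1 kcal/mol to +3.0 kcal/mol: this step lies inside that span. On a next step computed alike the B3LYP-D3(BJ)/def2-SVP barrier and the class's median together estimate the barrier that B3LYP-D3(BJ)/def2-TZVP would give, allowance 1.5 kcal/mol: in the class itself that held for eight of ten or more of the steps. Before anything is added, this step's two barriers stand 1.2 kcal/mol apart; the sum comes to 13.0 kcal/mol with the median, 0.3 kcal/mol away: within the allowance. This step is itself among the 58 steps counted.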